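Which bonds have to be made and broken here? Read them off the labels in `C[Si](C)(C)[C:3]1=[CH:5][C@H:11]2[CH:2]=[CH:8][C@@H:9]1[CH2:10][CH2:6]2>>C[Si](C)(C)[c:3]1[cH:5][cH:11][cH:2][cH:8][cH:9]1.[CH2:10]=[CH2:6]`. C11-C6 and C9-C10 break. No new bond joins two atoms that were apart. C10-C6 rises to a double bond, and the two-carbon bridge leaves as `C=C`. In the six-membered ring of C3, C5, C11, C2, C8 and C9, the bonds C11-C5, C11-C2, C3-C9 and C9-C8 gain double-bond character, and that ring comes away as `C[Si](C)(C)[c:3]1[cH:5][cH:11][cH:2][cH:8][cH:9]1`, with the trimethylsilyl group on C3. The step drawn here, read from left to right, is a retro-Diels-Alder loss of an alkene from a bicyclooctadiene to an arene.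

You now have two open questions. How high is the saddle point between these structures, and how far does that number differ from level to level? The saddle point and the minima on both sides were optimised at B3LYP-D3(BJ)/def2-SVP, and every other level you meet today is a single point on those structures. Barriers are counted from the reactant at its lowest located minimum; unless something else is named they are given in electronic energy, in the gas phase, at B3LYP-D3(BJ)/def2-SVP. Starting from `C[Si](C)(C)C1=C[C@H]2C=C[C@@H]1CC2`, the calculation finds a 29.7 kcal/mol barrier in electronic energy above the reactant at its lowest located minimum at B3LYP-D3(BJ)/def2-SVP in the gas phase. What separates the two sides of the step? You get a reaction energy in electronic energy between the separate, relaxed molecules of the two sides at B3LYP-D3(BJ)/def2-SVP in the gas phase that comes to -0.6 kcal/mol.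

Now the other levels, one at a time. What does the first of them give? You read a 31.0 kcal/mol barrier in electronic energy above the reactant at its lowest located minimum at B3LYP/6-31G(d)//B3LYP-D3(BJ)/def2-SVP in the gas phase. For the two sides there is a reaction energy in electronic energy between the separate, relaxed molecules of the two sides at B3LYP/6-31G(d)//B3LYP-D3(BJ)/def2-SVP in the gas phase that comes to -7.8 kcal/mol. Going from B3LYP-D3(BJ)/def2-SVP to B3LYP/6-31G(d)//B3LYP-D3(BJ)/def2-SVP, in electronic energy in the gas phase, raises the barrier, counted from the reactant at its lowest located minimum, by 1.4 kcal/mol.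

Next comes another level, with the same basis set. What do you get now? Here the calculation has a 35.4 kcal/mol barrier in electronic energy above the reactant at its lowest located minimum at M06-2X/6-31G(d)//B3LYP-D3(BJ)/def2-SVP in the gas phase. For the step as a whole you find a reaction energy in electronic energy between the separate, relaxed molecules of the two sides at M06-2X/6-31G(d)//B3LYP-D3(BJ)/def2-SVP in the gas phase that comes to 5.4 kcal/mol. As for the shift, going from B3LYP-D3(BJ)/def2-SVP to M06-2X/6-31G(d)//B3LYP-D3(BJ)/def2-SVP, in electronic energy in the gas phase, raises the barrier, counted from the reactant at its lowest located minimum, by 5.7 kcal/mol.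

Now take a pair of levels, one basis set after the other. The first of the two yields a 35.9 kcal/mol barrier in electronic energy above the reactant at its lowest located minimum at PBE0-D3(BJ)/def2-SVP//B3LYP-D3(BJ)/def2-SVP in the gas phase. Its counterpart for the two sides is a reaction energy in electronic energy between the separate, relaxed molecules of the two sides at PBE0-D3(BJ)/def2-SVP//B3LYP-D3(BJ)/def2-SVP in the gas phase that comes to 9.5 kcal/mol. Going from B3LYP-D3(BJ)/def2-SVP to PBE0-D3(BJ)/def2-SVP//B3LYP-D3(BJ)/def2-SVP, in electronic energy in the gas phase, raises the barrier, counted from the reactant at its lowest located minimum, by 6.2 kcal/mol. And the second? You see a 33.8 kcal/mol barrier in electronic energy above the reactant at its lowest located minimum at PBE0-D3(BJ)/def2-TZVP//B3LYP-D3(BJ)/def2-SVP in the gas phase. Beside it stands a reaction energy in electronic energy between the separate, relaxed molecules of the two sides at PBE0-D3(BJ)/def2-TZVP//B3LYP-D3(BJ)/def2-SVP in the gas phase that comes to 5.2 kcal/mol. Going from B3LYP-D3(BJ)/def2-SVP to PBE0-D3(BJ)/def2-TZVP//B3LYP-D3(BJ)/def2-SVP, in electronic energy in the gas phase, raises the barrier, counted from the reactant at its lowest located minimum, by 4.1 kcal/mol.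

One level remains. What does it say of this saddle point? The calculation arrives at a 36.3 kcal/mol barrier in electronic energy above the reactant at its lowest located minimum at ωB97X-D/def2-TZVP//B3LYP-D3(BJ)/def2-SVP in the gas phase. Across the step you have a reaction energy in electronic energy between the separate, relaxed molecules of the two sides at ωB97X-D/def2-TZVP//B3LYP-D3(BJ)/def2-SVP in the gas phase that comes to 1.0 kcal/mol. Going from B3LYP-D3(BJ)/def2-SVP to ωB97X-D/def2-TZVP//B3LYP-D3(BJ)/def2-SVP, in electronic energy in the gas phase, raises the barrier, counted from the reactant at its lowest located minimum, by 6.6 kcal/mol.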